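What happens to the atoms in this step, and what barrier belongs to it?

Here is the step as drawn: `C/[C:5](O)=[N:8]/[CH:3](C)[CH:9]=O>>C[C:5](O)(/[N:8]=[CH:3]\C)[CH:9]=O`. What changes in this step is this: a carbon-carbon bond forms, a carbon-carbon bond breaks, a carbon-nitrogen single bond becomes a double bond and a carbon-nitrogen double bond becomes a single bond; the class of this step holds steps that start from one molecule, taken from two public data sets and computed anew, that share one pattern of such changes with it. For the class it counts which bonds change and which of them share an atom, nothing else in the molecule; no member has more than 10 non-hydrogen atoms.

Start with the groups on the reacting atoms in the reactant. C5 carries a methyl group and a hydroxyl group and is double-bonded to N8. N8 has no hydrogen on it and a single bond to C3. C3 carries a methyl group, one hydrogen and a formyl group, whose carbon is C9, with its own hydrogen and its doubly bonded oxygen. Each side of the arrow is one molecule with the same atoms, so the step is a rearrangement.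

Four atoms react: C3, N8, C5 and C9. C3-C9 breaks and C5-C9 forms, so the formyl carbon is bonded on the other side of N8 in the product. C3-N8 rises to a double bond and C5-N8 drops to a single bond. C9 is shared by the bond that breaks and the bond that forms, and N8 by the two carbon-nitrogen bonds. At the saddle point, these four atoms form a ring of four atoms.

In the product, C5 bears the methyl, hydroxyl and formyl groups beside its single bond to N8, while C3, double-bonded to N8, bears its methyl group and its hydrogen.

Measured from the minimum at the reactant end of the path, the two barriers share one level, B3LYP-D3(BJ)/def2-SVP in the gas phase, which also gave geometries and harmonic frequencies; in this class one molecule passes through the saddle point. At absolute zero the vibrations still hold energy, the zero-point energy; its change up to the saddle point corrects the electronic barrier. -3.0 kcal/mol: that is the correction of this step, whose barrier is 72.5 kcal/mol in electronic energy and 69.5 kcal/mol with zero-point energy. 139 steps counted for the class: a median correction of -2.6 kcal/mol, four in five between -3.7 kcal/mol and -1.7 kcal/mol; this step's correction lies inside that range. For a further step of the class: its electronic barrier less 2.6 kcal/mol, margin 1.1 kcal/mol: enough in at least four of five counted steps. For this step the median correction gives 69.9 kcal/mol, the computed barrier 69.5 kcal/mol: a gap of 0.4 kcal/mol, inside the margin.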